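What do a ring closure and a double hydrogen shift share, and where do they part, when each is followed from its drawing to its computed numbers?

Let us put both on the page. The first reaction is `C=C(/[CH:2]=[CH:11]\O)[N:9](C)N>>C=C1[CH-:2][C@@H:11](O)[N@+:9]1(C)N`, and the second reaction is `C([NH:7][CH:8]=[O:1])[CH2:10][OH:5]>>C([NH:7][CH2:8][OH:1])[CH:10]=[O:5]`. Each arrow has one molecule on its left and one on its right, and the labels mark the atoms whose bonds change.

Turn to the first reaction and read its left side, `C=C(/[CH:2]=[CH:11]\O)[N:9](C)N`. Its backbone is a chain of four carbon atoms with two double bonds. One end is a methylene group that carries no label. The carbon next to it, also unlabelled, bears two things: the nitrogen N9 and the carbon C2. N9 belongs to a hydrazine unit; it carries a methyl group and an amino group besides its bond to the chain. C2 is doubly bonded to C11, and C11 carries a hydroxyl group. This end of the chain is an enol. Count along the chain from N9: the unlabelled carbon, C2, then C11. N9-C11 forms, and it is the one new bond of the drawing. C11-C2 drops to a single bond. No bond breaks. The new bond closes a four-membered ring made of one nitrogen and three carbon atoms. The methylene group stays outside that ring, still doubly bonded to a ring carbon. In the product, `C=C1[CH-:2][C@@H:11](O)[N@+:9]1(C)N`, N9 has four bonds and a formal positive charge, and C2 is left with three bonds and a formal negative charge. C11, once part of a double bond, is now a stereocentre with four different partners: C2, N9, the hydroxyl oxygen and a hydrogen. Every hydrogen stays on the atom that held it: two on the methylene group, one on C2, one on C11, one on the hydroxyl oxygen, three on the methyl group and two on the amino group. That makes ten bonds to hydrogen on either side of the arrow.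

All barriers here stand at ωB97M-V/def2-TZVP on geometries from B3LYP-D3(BJ)/def2-SVP in the gas phase; each barrier is counted from the minimum at the reactant end of the path. Temperature 298.15 K; zero-point and thermal terms from a frequency calculation at B3LYP-D3(BJ)/def2-SVP. For the first reaction, in kcal/mol: 59.0 in electronic energy, 56.5 with zero-point energy, 56.5 as an enthalpy, 56.7 as a free energy (harmonic, 1 atm), 56.6 as a free energy (low modes after Grimme, 1 M).

Now the second reaction, whose left side is `C([NH:7][CH:8]=[O:1])[CH2:10][OH:5]`. The molecule is a formamide with a hydroxyethyl group on its nitrogen. N7 carries one hydrogen and is bonded to the formyl carbon C8, which holds its own hydrogen and the double bond to O1. On the other side of N7 comes an unlabelled methylene group, then C10, then the hydroxyl oxygen O5 with H5. C10 carries two hydrogens, and one of them is H10. Two hydrogens travel from the alcohol end to the amide end. C10-H10 breaks and C8-H10 forms: H10 passes from carbon to carbon. O5-H5 breaks and O1-H5 forms: H5 passes from oxygen to oxygen. O5-C10 rises to a double bond, and C8-O1 drops to a single bond. In count, two bonds form and two bonds break. The product, `C([NH:7][CH2:8][OH:1])[CH:10]=[O:5]`, has an aldehyde where the alcohol was, and a hydroxymethyl group on N7 where the formyl group was. The amide is gone; N7 is now an amine nitrogen between two methylene groups. At the saddle point six of the seven named atoms form a ring: C8, H10, C10, O5, H5 and O1. N7 stands outside it. The drawing of the reactant shows seven bonds to hydrogen: one on C8, one on N7, two on the unlabelled methylene group, two on C10 and one on O5.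

The barrier of the second reaction, kind by kind, in kcal/mol: 62.9 (electronic energy), 58.3 (with zero-point energy), 57.6 (enthalpy), 59.2 (free energy, harmonic, 1 atm), 59.0 (free energy, low modes after Grimme, 1 M). Moving the standard state from 1 atm to 1 M leaves both free-energy barriers as they are: in each reaction one species goes in and one saddle point comes out. The low modes' treatment after Grimme moves the first reaction's barrier by -0.1 and the second's by -0.2 kcal/mol in the last step, apart from the standard state.

Set the two drawings next to each other. Each reaction stays within one molecule and brings two ends of a chain into a ring of atoms. In the first reaction the ring remains in the product; in the second reaction the ring exists at the saddle point alone, and the product is an open chain again. The first reaction creates two formal charges; the second reaction has neutral atoms on both sides of its arrow. The molecules differ in much else too: a hydrazine and an enol there, an amide and an alcohol here.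

Read off the lists of changing bonds, one or more of the bonds that form or break in the second reaction end at a hydrogen atom, in the first reaction none does; both start from one molecule and end as one. Between the ring closure and the double hydrogen shift, the calculation finds that the second reaction's barrier is the higher in both: by 3.9 kcal/mol in electronic energy and by 2.4 kcal/mol in free energy (low modes after Grimme, 1 M), a gap narrower by 1.5 kcal/mol. Held against other reactions of its sort, the first reaction's zero-point step, -2.5 kcal/mol, lies between the first and the last tenth of the 5,257 reactions from one molecule with no hydrogen among the atoms whose bonds form or break: median -1.9, first and last tenth -3.3 and -0.8 kcal/mol. For the hydrogen shift and its own company, the second reaction's zero-point step, -4.6 kcal/mol, lies between the first and the last tenth of the 1,084 reactions from one molecule with a hydrogen among the atoms whose bonds form or break, whose changing bonds close a ring of six: median -3.9, first and last tenth -5.4 and -2.1 kcal/mol. Ring closure and hydrogen shift side by side again: adding zero-point energy moves the second reaction's barrier by -4.6 and the first reaction's by -2.5 kcal/mol: the second reaction's step is the lower by 2.1 kcal/mol. On the bonds to hydrogen counted off the drawings, above 2,500 cm-1 the first reaction has ten modes in the reactant and ten at the saddle point, the second seven and five; in both the first count equals the number of bonds to hydrogen atoms. C10-H10 and O5-H5 break in the second reaction, and of the two zero-point steps the modes above 2,500 cm-1 give +0.3 in the first reaction and -9.4 kcal/mol in the second, 9.7 kcal/mol apart, the lower in the second reaction; all other modes together give -2.8 in the first and +4.8 kcal/mol in the second. For a ring closure set beside a double hydrogen shift, the zero-point step is the lower where a hydrogen is among the atoms whose bonds form or break, as in 79 of 100 pairs of this kind. The modes above 2,500 cm-1 are the stretches of the bonds to hydrogen; in the second reaction the two bonds to hydrogen that break have no such stretch at the saddle point, and these stretches' zero-point energy comes off the barrier.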